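`Fc1cc(F)cc([CH2:4][OH:7])c1.C[C:6](C(F)(F)F)=[O:5]>>Fc1cc(F)cc([CH:4]=[O:7])c1.C[C@@H:6](C(F)(F)F)[OH:5]`

`Brc1ccc([CH2:4][OH:7])cc1.C[C:6](C(F)(F)F)=[O:5]>>Brc1ccc([CH:4]=[O:7])cc1.C[C@@H:6](C(F)(F)F)[OH:5]`

One class holds both reactions shown: taken from left to right as drawn, either one is an uncatalysed transfer of two hydrogens from an alcohol to a carbonyl group.

The single change between the two reactions is the aromatic group on C4: a ring with two fluorine atoms in the 3,5-difluorophenyl member, a ring with one bromine atom in the 4-bromophenyl member. On the left-hand side of each reaction stand two molecules. One is a primary alcohol, in which C4 carries the ring, H4 and another hydrogen, and O7 carries H7. The other is a ketone whose carbonyl carbon C6 bears a methyl group and a trifluoromethyl group and is double-bonded to O5. On the right-hand side stand an aldehyde, with C4 double-bonded to O7, and a secondary alcohol, with C6 bearing the former H4 and O5 bearing the former H7; C6 is drawn as a stereocentre of one defined configuration.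

In both members the right-hand side has two bonds that the left-hand side lacks, H4-C6 and H7-O5, and two bonds of the left-hand side are gone, H4-C4 and O7-H7. C4-O7 rises to a double bond, and C6-O5 drops to a single bond.

On each side of the reaction the changed group sits directly on C4, an atom whose bonds change. Its halogen atoms lie further off, with ring carbons between them and C4. The group has no bond to C6, O5 or the hydrogen on O5 in either reaction.

Only the level changes; the reaction energies stay electronic and in the gas phase; which member has the lower, that is the more negative, reaction energy is said only for differences above 1.0 kcal/mol; the structures of reactants and products were optimised once, at B3LYP-D3(BJ)/def2-SVP, and both levels use them; for both members the reaction energy is taken between the separate, relaxed molecules of the two sides, right-hand side less left-hand side.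

At B3LYP-D3(BJ)/def2-SVP the reaction energy of the 3,5-difluorophenyl member is -7.9 kcal/mol and that of the 4-bromophenyl member -9.2 kcal/mol; the two differ by 1.3 kcal/mol, with the 4-bromophenyl member the lower.

Taken at ωB97M-V/def2-TZVP, the reaction energy is -6.8 kcal/mol in the 3,5-difluorophenyl member's case and -8.1 kcal/mol in the 4-bromophenyl member's: a difference of 1.3 kcal/mol, and the 4-bromophenyl member lies lower.

Subtracting the 3,5-difluorophenyl member's reaction energy from the 4-bromophenyl member's gives the energy of a formal exchange: the 4-bromophenyl member's reaction forwards, the 3,5-difluorophenyl member's backwards.

The shifts from B3LYP-D3(BJ)/def2-SVP to ωB97M-V/def2-TZVP are +1.1 kcal/mol (the 3,5-difluorophenyl member) and +1.1 kcal/mol (the 4-bromophenyl member); the difference is -1.3 kcal/mol both times: unchanged to the tenth.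

The count for this class covers 249 pairs built from 225 reactions: signs aside, the median is 0.6 kcal/mol for a reaction energy's shift and 0.5 kcal/mol for a difference's change, and 1.2 kcal/mol bounds the change in eight pairs out of ten; for the 157 pairs that can be ranked at B3LYP-D3(BJ)/def2-SVP, the ranking at ωB97M-V/def2-TZVP is the same in 139, reversed in none and too close to call in 18; this pair is part of that count.

If the pair is a new one of this class, the difference at B3LYP-D3(BJ)/def2-SVP is kept as the estimate at ωB97M-V/def2-TZVP, with 1.2 kcal/mol either way covering eight cases out of ten; the ranking is kept in 139 of 157 ranked pairs; one reaction energy alone shifts by 0.6 kcal/mol in the median, more than the 0.5 kcal/mol of a difference but short of double; agreement between the two settings is counted; the accuracy of either level is a separate matter.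

The rule holds exactly here: the difference is the same to the tenth at both settings; at B3LYP-D3(BJ)/def2-SVP as at ωB97M-V/def2-TZVP, the lower reaction energy belongs to the 4-bromophenyl member.

How often such an estimate holds was counted on some computed cases of the class; for further cases it may hold less often.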